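Look at the two molecules as drawn, `C/[N+:5]([CH2-:8])=[CH:2]\C#N` and `C[CH:7]=[CH2:6]`. What sits on the reacting atoms? N5 carries a methyl group and the formal positive charge. C8 is a methylene end with the formal negative charge. C2 carries the cyano group. In the alkene, C7 carries a methyl group and C6 is a methylene end. C2-C7 forms and C8-C6 forms, so a saturated ring closes, and you see it in `C[N:5]1[CH2:8][CH2:6][C@H:7](C)[C@H:2]1C#N`. At the transition state the reacting atoms make a ring of five, in the exo shape.

How high would you put the barrier from the structures alone? The forecaster reasoned that the cyano group should steady the ylide and make it slower to react. It thought that the alkene has no group to pull electrons from the ylide, so the orbital match should be middling. The methyl group on the alkene was expected to add something to the climb as well. For the reaction energy, the forecaster argued that new sigma bonds are paid for with pi bonding, and that the charge separation should vanish in an unstrained amine ring.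

You need a convention before any energy: the level is ωB97M-V/def2-TZVP//B3LYP-D3(BJ)/def2-SVP in the gas phase and the energies are given in electronic energy, unless something else is named; a barrier is counted from the separated molecules. In the calculation this saddle point has a 2.5 kcal/mol barrier in electronic energy above the separated molecules at ωB97M-V/def2-TZVP//B3LYP-D3(BJ)/def2-SVP in the gas phase. The blind forecast of 13.0 kcal/mol for the barrier in electronic energy above the separated molecules at ωB97M-V/def2-TZVP//B3LYP-D3(BJ)/def2-SVP in the gas phase was 10.5 kcal/mol too high. Across the step the molecules show a reaction energy in electronic energy between the separate, relaxed molecules of the two sides at ωB97M-V/def2-TZVP//B3LYP-D3(BJ)/def2-SVP in the gas phase that comes to -65.2 kcal/mol. On that quantity, the blind forecast of -50.0 kcal/mol for the reaction energy in electronic energy between the separate, relaxed molecules of the two sides at ωB97M-V/def2-TZVP//B3LYP-D3(BJ)/def2-SVP in the gas phase was 15.2 kcal/mol too high.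

What do other levels give for the same saddle point? On the geometries optimised at B3LYP-D3(BJ)/def2-SVP, the saddle point's and those of the minima on both sides, the barrier in electronic energy above the separated molecules in the gas phase comes to -0.5 kcal/mol at B3LYP-D3(BJ)/def2-SVP, 2.6 kcal/mol at M06-2X/def2-TZVP, 3.5 kcal/mol at ωB97X-D/def2-TZVP and 2.5 kcal/mol at ωB97M-V/def2-TZVP. Counted as shifts, in electronic energy in the gas phase, the change from B3LYP-D3(BJ)/def2-SVP to M06-2X/def2-TZVP//B3LYP-D3(BJ)/def2-SVP raises the barrier, counted from the separated molecules, by 3.1 kcal/mol. Likewise, in electronic energy in the gas phase, the change from B3LYP-D3(BJ)/def2-SVP to ωB97X-D/def2-TZVP//B3LYP-D3(BJ)/def2-SVP raises the barrier, counted from the separated molecules, by 4.0 kcal/mol. And the medium? Going from the gas phase to a conductor-like polarizable continuum model of toluene at B3LYP-D3(BJ)/def2-SVP, in electronic energy, raises the barrier, counted from the separated molecules, by 1.2 kcal/mol. For the other continuum, going from the gas phase to a conductor-like polarizable continuum model of acetonitrile at B3LYP-D3(BJ)/def2-SVP, in electronic energy, raises the barrier, counted from the separated molecules, by 2.3 kcal/mol.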